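Two molecules stand at the start of both paths: the sulfine `CC(C)/[CH:1]=[S+:9]/[O-:7]` and the alkyne `CO[C:4]#[C:5]C`. The sulfine offers a chain of three atoms, C1, S9 and O7, with the formal positive charge on S9, the formal negative charge on O7 and the isopropyl group on C1. The alkyne offers two carbons, C4 with the methoxy group and C5 with the methyl group. Both ends of the chain must bond to a carbon of the alkyne, and the product holds a ring of five atoms. The two alkyne carbons differ, and the chain can bond to them in two ways.

One way joins C1 to C5 and O7 to C4, and this is the methoxy-bearing carbon at oxygen path: `CC(C)/[CH:1]=[S+:9]/[O-:7].CO[C:4]#[C:5]C>>CO[C:4]1=[C:5](C)[C@@H:1](C(C)C)[S:9][O:7]1`. The methoxy-bearing carbon at oxygen path: this sulfine has two forms, and this step starts from the one with the larger group on carbon across from the oxygen; its barrier and reaction energy count from that form alone. In its ring the methoxy group stands on the carbon bonded to O7.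

The other way joins C1 to C4 and O7 to C5, and this is the methoxy-bearing carbon at carbon path: `CC(C)/[CH:1]=[S+:9]/[O-:7].CO[C:4]#[C:5]C>>CO[C:4]1=[C:5](C)[O:7][S:9][C@@H:1]1C(C)C`. The methoxy-bearing carbon at carbon path: this sulfine has two forms, and this step starts from the one with the larger group on carbon across from the oxygen; its barrier and reaction energy count from that form alone. In its ring the methoxy group stands on the carbon bonded to C1, and the methyl group on the carbon bonded to O7.

On either path C1-S9 drops to a single bond, and the triple bond of the alkyne ends as the double bond of the ring. The paths differ in which alkyne carbon meets which end of the chain. How far have the new bonds come at each transition state? How high is each barrier from the common start? And in what do the two transition states differ?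

Two measures serve from here on, and the bond orders are of Wiberg's kind, in the IAO basis and the charges are IAO charges, at B3LYP-D3(BJ)/def2-SVP. In both paths the reacting atoms form a ring of five atoms at the transition state. For the new bonds on one side of the fork, C1-C5 has made 36% of its change in bond order at the transition state of the methoxy-bearing carbon at oxygen path, while O7-C4 has made 18% of its change in bond order. On the other side, C1-C4 has made 35% of its change in bond order at the transition state of the methoxy-bearing carbon at carbon path, while O7-C5 has made 22% of its change in bond order. Where do these saddle points stand on the way from the starting molecules to the ring? The transition state is early in both paths.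

How high is each barrier? Unless something else is named, barriers are counted from the separated molecules and given in electronic energy, in the gas phase, at ωB97M-V/def2-TZVP//B3LYP-D3(BJ)/def2-SVP. Setting the two transition states side by side, the calculation finds that going from the methoxy-bearing carbon at carbon path to the methoxy-bearing carbon at oxygen path lowers the barrier in electronic energy above the separated molecules at ωB97M-V/def2-TZVP//B3LYP-D3(BJ)/def2-SVP in the gas phase by 1.6 kcal/mol, from 20.6 kcal/mol to 19.0 kcal/mol. The methoxy-bearing carbon at oxygen path is favoured over the methoxy-bearing carbon at carbon path, of the paths computed. A second pair of values stands beside these: the barrier in electronic energy above the separated molecules at B3LYP-D3(BJ)/def2-SVP in the gas phase on the methoxy-bearing carbon at carbon path, 9.9 kcal/mol, is higher than that on the methoxy-bearing carbon at oxygen path, 7.6 kcal/mol.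

Each path ends in its own ring. How does each product stand against the starting molecules? The reaction energy in electronic energy between the separate, relaxed molecules of the two sides at ωB97M-V/def2-TZVP//B3LYP-D3(BJ)/def2-SVP in the gas phase on the methoxy-bearing carbon at oxygen path, -63.2 kcal/mol, is lower than that on the methoxy-bearing carbon at carbon path, -59.1 kcal/mol.

In what do the two transition states differ, atom by atom? The charges answer this one atom at a time, beginning with the carbon of the sulfine. The charge on C1 at the transition state of the methoxy-bearing carbon at carbon path, -0.27 e, and that at the transition state of the methoxy-bearing carbon at oxygen path, -0.26 e, are about the same. The alkyne carbons come next, C4 with its methoxy group and C5 with its methyl group. The calculation has 0.20 e on C4 at the transition state of the methoxy-bearing carbon at oxygen path and -0.15 e on C5. The other path has 0.08 e on C4 at the transition state of the methoxy-bearing carbon at carbon path and -0.05 e on C5.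

The oxygen of the sulfine bonds to a different alkyne carbon on each path. The charge on O7 at the transition state of the methoxy-bearing carbon at oxygen path, -0.79 e, is more negative than that at the transition state of the methoxy-bearing carbon at carbon path, -0.73 e. Does the charge on O7 go along with the barrier in this pair?

In this pair the lower barrier in electronic energy above the separated molecules at ωB97M-V/def2-TZVP//B3LYP-D3(BJ)/def2-SVP in the gas phase goes with the more negative charge on O7 at the transition state.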